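The first case is drawn as `CC(C)/[CH:4]=[S+:6]/[O-:2].c1coc([C:1]#[CH:5])n1>>CC(C)[C@H:4]1[S:6][O:2][C:1](c2ncco2)=[CH:5]1`. The sulfine carbon C4 carries an isopropyl group and one hydrogen, S6 is bonded to C4 and to O2, the alkyne carbon C1 carries an oxazole ring, and the alkyne carbon C5 carries a hydrogen. The second case is `Clc1ccc(/[CH:4]=[S+:6]/[O-:2])cc1.c1coc([C:1]#[CH:5])n1>>Clc1ccc([C@H:4]2[S:6][O:2][C:1](c3ncco3)=[CH:5]2)cc1`, where a 4-chlorophenyl group stands on C4 and the rest of both partners is unchanged. The varied group sits directly on a reacting atom. Two bonds form, C4-C5 and O2-C1. C4-S6 drops to a single bond, and C5-C1 drops to a double bond. The product is a five-membered ring of C4, S6, O2, C1 and C5.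

The forecaster reasoned that the 4-chlorophenyl ring would lose its conjugation with the carbon-sulfur double bond on the way to the new bond at C4. It reasoned, probably mistakenly, that the same ring would pull down the filled orbital of the dipole and make it a poorer donor toward the alkyne; conjugation with an aryl ring normally raises that orbital. The forecaster expected the isopropyl group to have no conjugation to lose. It thought that this alkyl group would raise the filled orbital and improve the match with the alkyne. The forecaster concluded that the isopropyl member would have the lower barrier. The forecaster also guessed a definite gap between the two barriers.

Barriers are counted from the separated molecules; unless something else is named they are given in electronic energy, in the gas phase, at ωB97M-V/def2-TZVP//B3LYP-D3(BJ)/def2-SVP. Turning to the two barriers: the blind forecast that the isopropyl member would have the lower barrier does not hold: the barrier in electronic energy above the separated molecules at ωB97M-V/def2-TZVP//B3LYP-D3(BJ)/def2-SVP in the gas phase for the isopropyl member, 20.8 kcal/mol, is higher than that for the 4-chlorophenyl member, 18.4 kcal/mol. The blind forecast of 2.5 kcal/mol for the gap by which the isopropyl member would lie below the other, both barriers taken in electronic energy above the separated molecules at ωB97M-V/def2-TZVP//B3LYP-D3(BJ)/def2-SVP in the gas phase, came out 4.9 kcal/mol too large. Counted across the change on C4, the barrier in electronic energy above the separated molecules at ωB97M-V/def2-TZVP//B3LYP-D3(BJ)/def2-SVP in the gas phase of the 4-chlorophenyl member lies 2.4 kcal/mol below that of the isopropyl member.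

The calculation also allows a look at each transition state. By bond order is meant the Wiberg bond order in the IAO basis, by charge the IAO charge, at B3LYP-D3(BJ)/def2-SVP. The group stands on C4. The bond to ask about is C4-C5, with O2-C1 beside it. C4-C5 is further along than O2-C1 at the transition state of the isopropyl member, and C4-C5 is further along than O2-C1 at the transition state of the 4-chlorophenyl member. On the position along the path, the transition state is early in both members. For the shares of bond change and the charges on the ring atoms, the two members are about the same in the share of its change in bond order that C4-C5 has made, the share of its change in bond order that O2-C1 has made, the charge on C4, the charge on O2, the charge on C5 and the charge on C1, all at the transition state.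

The step ends in the five-membered ring, and the reaction energy in electronic energy between the separate, relaxed molecules of the two sides at ωB97M-V/def2-TZVP//B3LYP-D3(BJ)/def2-SVP in the gas phase for the 4-chlorophenyl member, -54.5 kcal/mol, is higher than that for the isopropyl member, -55.7 kcal/mol. The method that supplied the geometries offers one more view of the pair: the barrier in electronic energy above the separated molecules at B3LYP-D3(BJ)/def2-SVP in the gas phase for the isopropyl member, 9.3 kcal/mol, and that for the 4-chlorophenyl member, 8.9 kcal/mol, are about the same.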